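Student: What happens, bond by bond, when the ring carbon next to the oxygen in `OC[C@H]1CC[O:7][CH2:6]1` gives up both of its hydrogens as dihydrogen?

Start with what the drawing tells you. The reactant is a saturated ring of five atoms, four carbons and the oxygen O7. C6 is a methylene carbon of that ring. On one side it is bonded to O7, on the other to the stereocentre that carries the hydroxymethyl group. C6 holds the two hydrogens H6a and H6b. With the labels on, the step is written `OC[C@H]1CC[O:7][CH2:6]1>>[H][H].OC[C@H]1CC[O+:7]=[C-:6]1`. C6-H6b breaks, C6-H6a breaks, and H6b-H6a forms. The three atoms C6, H6a and H6b make up a ring of three atoms at the transition state. In the product `OC[C@@H]1[C-:6]=[O+:7]CC1` C6 has only two neighbours left and is drawn with a formal negative charge, next to a formally positive O7. The ring stays closed and the hydroxymethyl group keeps all its bonds.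

Before any number, here is what a forecaster who saw only these structures expected. The forecaster reasoned that two carbon-hydrogen bonds have to be paid for while only one new bond is made. It reasoned that the divalent carbon left behind would be a costly species even with support from a lone pair on O7, so the barrier should be very high. The forecaster argued that the two hydrogens on C6 would differ in a puckered ring. It expected C6-H6a to loosen first and C6-H6b to come after it. The forecaster thought the costly product should pull the transition state toward itself, so it expected a late one. It also expected a single continuous motion over one saddle.

Now walk the path. Two conventions come first: the level is B3LYP-D3(BJ)/def2-SVP in the gas phase and the energies are given in electronic energy, unless something else is named; a barrier is counted from the minimum at the reactant end of the path. Also, by bond order is meant the Wiberg bond order in the IAO basis, by charge the IAO charge.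

Look at the three atoms near the reactant end of the stretch, and ask how the two bonds from C6 to hydrogen compare there and how close H6a and H6b stand. The calculation gives this answer: 4% into the stretch of the path in which the bonds change, the electronic energy at B3LYP-D3(BJ)/def2-SVP in the gas phase stands at 52.1 kcal/mol above the minimum at the reactant end of the path; H6b-H6a is 1.50 Å long (bond order 0.01), C6-H6b is 1.52 Å long (0.81), C6-H6a is 1.09 Å long (0.92).

Where along the stretch is the top? According to the calculation, the transition state lies at 42% of the stretch of the path in which the bonds change. At that place the calculation also finds that at the transition state, C6-H6a and H6b-H6a are about equally far along. For the top itself the calculation gives an 82.7 kcal/mol barrier in electronic energy above the minimum at the reactant end of the path at B3LYP-D3(BJ)/def2-SVP in the gas phase. A second treatment on the same geometries gives an 87.1 kcal/mol barrier in electronic energy above the minimum at the reactant end of the path at ωB97M-V/def2-TZVP//B3LYP-D3(BJ)/def2-SVP in the gas phase. On the height: the blind forecast of 88.0 kcal/mol for the barrier in electronic energy above the minimum at the reactant end of the path at B3LYP-D3(BJ)/def2-SVP in the gas phase came out 5.3 kcal/mol too high.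

On the position of the saddle: the blind forecast that the transition state would be late does not hold: judged by how far the bond changes have come, the transition state is central.

Next, keep your eye on the same three distances and go to the product end, where the question is what remains between C6 and the two hydrogens. The calculation finds that 100% into the stretch of the path in which the bonds change, the electronic energy at B3LYP-D3(BJ)/def2-SVP in the gas phase stands at 72.4 kcal/mol above the minimum at the reactant end of the path; H6b-H6a is 0.77 Å long (bond order 0.92), C6-H6b is 2.67 Å long (0.06), C6-H6a is 2.04 Å long (0.07).

What about the sequence of the two bonds from C6? For one of them the calculation finds that C6-H6b is half changed at 41% of the stretch of the path in which the bonds change, and for the other that C6-H6a is half changed at 48% of that stretch. On the sequence: the blind forecast that C6-H6a would change before C6-H6b along the path has the numbers leaning against it: they put C6-H6b ahead, though not by enough on every measure for a firm call.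

That leaves the question of how the path is divided, and on that the forecast that the path would run in one stage holds: along the path the bonds change in one stage.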